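Bonds to account for in `CO[C:5]1=[CH:7][C@H:3]2[CH:10]=[C:11](C(F)(F)F)[C@@H:6]1[C:4](=O)[O:2]2>>O=[C:4]=[O:2].CO[c:5]1[cH:6][c:11](C(F)(F)F)[cH:10][cH:3][cH:7]1`: C6-C4 and C3-O2 break, and no new bond forms between atoms that were apart. The step drawn here, read from left to right, is a retro-Diels-Alder loss of carbon dioxide from the bicyclic adduct of a 2-pyrone and an alkyne. The reactant `CO[C:5]1=[CH:7][C@H:3]2[CH:10]=[C:11](C(F)(F)F)[C@@H:6]1[C:4](=O)[O:2]2` is a six-membered carbon ring, running C3, C7, C5, C6, C11, C10, bridged across C3 and C6 by two atoms: O2 on C3 and C4 on C6, joined by O2-C4. C4 also carries a carbonyl oxygen, making the bridge a cyclic ester. Inside the carbon ring, C5 and C7 share one double bond, C10 and C11 the other. C5 carries the methoxy group and C11 the trifluoromethyl group, and both of these carbons are bonded to C6. C3 and C6 are the bridgeheads, each with one hydrogen, and C7 and C10, the two neighbours of C3, each have one hydrogen as well. Cutting C6-C4 and C3-O2 frees the bridge as carbon dioxide, `O=[C:4]=[O:2]`, where O2-C4 rises to a double bond and C4 bears two doubly bound oxygens. What is new in the other product, `CO[c:5]1[cH:7][cH:3][cH:10][c:11](C(F)(F)F)[cH:6]1`, is a benzene ring on the six carbons of the old ring: C6-C11, C6-C5, C10-C3 and C3-C7 gain double-bond character, C11-C10 and C5-C7, drawn double in the reactant, become ring bonds of that benzene, and C3 and C6 now bear a hydrogen as their one substituent. Gas phase, electronic energies, barriers from the reactant at its lowest located minimum; the geometries come from B3LYP-D3(BJ)/def2-SVP. This step's barrier reads 20.4 kcal/mol at M06-2X/def2-TZVP and 19.6 kcal/mol at ωB97M-V/def2-TZVP, a move by -0.8 kcal/mol. Its class, 357 steps computed alike, has a median of -0.4 kcal/mol for that change, with eight of ten from -0.7 kcal/mol to -0.1 kcal/mol: this step lies under the lower end of that span. A next step of this class computed alike: its barrier at M06-2X/def2-TZVP plus the class's median, give or take 0.3 kcal/mol, is what to expect at ωB97M-V/def2-TZVP: it held in eight of ten or more of these steps. This step's own two misses: 0.8 kcal/mol with nothing added, 0.4 kcal/mol with the median added (20.0 kcal/mol against 19.6 kcal/mol); the second is outside the allowance. This step belongs to the 357 steps counted.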